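What can anyone know of this step before a calculation exists? The forecaster could see the drawn structures, the bonds that change and the question asked, and it could see no computed number. The reaction as drawn is `CO/[CH:9]=[CH:6]/[C:3](c1ccccc1)=[CH:5]\[CH3:1]>>CO[CH2:9]/[CH:6]=[C:3](/c1ccccc1)[CH:5]=[CH2:1]`.

Read the reactant along its chain. C1 is a methyl carbon that carries H1 and is bonded to C5. C5 is double-bonded to C3, and C3 carries the phenyl ring and is bonded to C6. C6 is double-bonded to C9, and C9 carries the methoxy group. In the product, the former H1 sits on C9 and C1 is a methylene end. H1-C1 breaks and H1-C9 forms. C5-C3 drops to a single bond and C6-C9 drops to a single bond, while C1-C5 rises to a double bond and C3-C6 rises to a double bond.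

As drawn, from left to right, this step is a [1,5]-sigmatropic hydrogen shift.

Three things have to be known: how high the climb is, how long the two partial bonds to H1 are at the top, and where along the path that top lies. The structures alone settle none of them, so all the forecaster could offer was reasoning. The forecaster pictured H1 crossing from C1 to C9 in one concerted move. It reasoned that the phenyl group on C3 would conjugate with both double bonds along the whole path and would loosen the pi system. The forecaster judged that this group and the terminus at C9, which it took to be electron-rich (probably mistakenly, as the methoxy group enriches C6 rather than its own carbon), should keep the barrier toward the lower side, and it guessed one figure for that barrier. The forecaster reasoned that H1 would be moving between two carbons of similar type, so the transfer should be nearly symmetric. A central transition state was expected. The breaking bond H1-C1 should be slightly shorter there than the forming bond H1-C9. The forecaster thought that H1 would be moving toward the supposedly electron-rich carbon and that the product would lie above the reactant.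

Now to the calculation. Any talk of energy needs a convention: energies are given in electronic energy at M06-2X/def2-TZVP//B3LYP-D3(BJ)/def2-SVP in the gas phase and a barrier is counted from the minimum at the reactant end of the path, unless something else is named.

What separates the two ends of the path? The step carries a reaction energy of 9.2 kcal/mol between the minima at the two ends of the path, in electronic energy at M06-2X/def2-TZVP//B3LYP-D3(BJ)/def2-SVP in the gas phase.

Is there an intermediate on the way between them? The path has a single stage.

So one climb remains to be sized, and a sceptic asks first how much it depends on the surroundings. At B3LYP-D3(BJ)/def2-SVP, in electronic energy, the SMD (solvation model based on density) continuum model of toluene in place of the gas phase moves the barrier, counted from the reactant at its lowest located minimum, by 0.4 kcal/mol: the two values count as about the same. At B3LYP-D3(BJ)/def2-SVP, in electronic energy, the SMD (solvation model based on density) continuum model of acetonitrile in place of the gas phase moves the barrier, counted from the reactant at its lowest located minimum, by 0.6 kcal/mol: the two values count as about the same.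

And how much does it depend on the method? Keeping the structures of the saddle point and of the minima on both sides as B3LYP-D3(BJ)/def2-SVP gave them, the barrier in electronic energy above the minimum at the reactant end of the path in the gas phase is 38.1 kcal/mol at B3LYP-D3(BJ)/def2-SVP, 39.7 kcal/mol at B3LYP-D3(BJ)/6-31G(d), 37.0 kcal/mol at PBE0-D3(BJ)/def2-SVP, 40.7 kcal/mol at ωB97X-D/def2-SVP and 42.1 kcal/mol at M06-2X/def2-TZVP. The blind forecast of 33.0 kcal/mol for the barrier in electronic energy above the minimum at the reactant end of the path at M06-2X/def2-TZVP//B3LYP-D3(BJ)/def2-SVP in the gas phase proved 9.1 kcal/mol too low.

Next comes the geometry at the top, beginning with the bond that breaks. The methyl group has H1-C1 measuring 1.10 Å at the reactant end of the path. The saddle point has H1-C1 measuring 1.46 Å at the transition state. The forecast of 1.40 Å for H1-C1 proved 0.06 Å too short, which counts as a hit.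

Now the bond that forms. The product has H1-C9 measuring 1.11 Å at the product end of the path. The saddle point has H1-C9 measuring 1.41 Å at the transition state. The forecast of 1.46 Å for H1-C9 proved 0.05 Å too long, which counts as a hit.

Side by side, H1-C9 at the transition state, 1.41 Å, is shorter than H1-C1, 1.46 Å.

Lengths alone leave open how far the bonding has changed, and for that a measure of bonding is needed. Here, by bond order is meant the Wiberg bond order in the IAO basis, by charge the IAO charge, at B3LYP-D3(BJ)/def2-SVP. The saddle point carries H1-C1 with a bond order of 0.43 at the transition state and H1-C9 with a bond order of 0.47. Along the carbon chain the same structure has C1-C5 with a bond order of 1.41 and C3-C6 with a bond order of 1.43. The other two chain bonds stand at C5-C3 with a bond order of 1.38 and C6-C9 with a bond order of 1.29.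

What of the atoms at the departing end? The migrating atom shows H1 with a charge of 0.14 e at the reactant end of the path and H1 with a charge of 0.12 e at the transition state. Its old partner shows C1 with a charge of -0.39 e at the reactant end of the path and C1 with a charge of -0.33 e at the transition state.

The last question is how far along the path all this lies. H1-C1 has made 55% of its change in bond order, and H1-C9 has made 51% of its change in bond order. The two forming and breaking bonds have made 53% of their change in bond order on average. At the transition state, H1-C1 and H1-C9 are about equally far along. On where the saddle point stands along the path, the blind forecast that the transition state would be central holds: the transition state is central.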